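The reactant, `O=[S:3]1(=O)[CH2:9][CH:2]=[CH:5][C@@H:6]1c1cccc(F)c1`, is a five-membered cyclic sulfone. Its sulfur S3 carries two oxygens and is bonded to two carbons: the methylene carbon C9 and C6, which bears a phenyl ring with a fluorine at the meta position. The ring double bond C2-C5 lies between them, with C2 next to C9 and C5 next to C6. In the reaction `O=[S:3]1(=O)[CH2:9][CH:2]=[CH:5][C@@H:6]1c1cccc(F)c1>>O=[S:3]=O.Fc1cccc(/[CH:6]=[CH:5]\[CH:2]=[CH2:9])c1`, C9-S3 and C6-S3 break and sulfur dioxide leaves. The four remaining ring carbons become a diene: C9-C2 rises to a double bond, C5-C6 rises to a double bond and C2-C5 drops to a single bond. The aryl ring ends up on a terminus of this diene.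

The forecaster pictured one concerted step, the reverse of adding sulfur dioxide to a diene. It reasoned that the release of sulfur dioxide as a very stable small molecule would be the main driving force. The loss of two carbon-sulfur bonds against the gain of only one carbon-carbon pi bond should offset that gain. Conjugation of the new diene with the aryl ring should bring the balance closer to neutral. The reaction would still remain uphill in electronic energy. For the barrier, the forecaster reasoned that the benzylic position of C6 would weaken C6-S3. Conjugation developing at the transition state should also lower the barrier relative to an unsubstituted ring.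

Two quantities now need numbers: the height of the saddle point and the energy of the products. In numbers, what follows is electronic energy at ωB97M-V/def2-TZVP on geometries from B3LYP-D3(BJ)/def2-SVP in the gas phase wherever nothing else is named, with each barrier counted from the reactant at its lowest located minimum. For the extrusion itself, the calculation gives a 34.7 kcal/mol barrier in electronic energy above the reactant at its lowest located minimum at ωB97M-V/def2-TZVP//B3LYP-D3(BJ)/def2-SVP in the gas phase. As to the climb from the reactant, the blind forecast of 33.0 kcal/mol for the barrier in electronic energy above the reactant at its lowest located minimum at ωB97M-V/def2-TZVP//B3LYP-D3(BJ)/def2-SVP in the gas phase was 1.7 kcal/mol too low, which counts as a hit. For the whole reaction, the computed result is a reaction energy of 15.9 kcal/mol in electronic energy between the separate, relaxed molecules of the two sides at ωB97M-V/def2-TZVP//B3LYP-D3(BJ)/def2-SVP in the gas phase. The blind forecast of 10.0 kcal/mol for the reaction energy in electronic energy between the separate, relaxed molecules of the two sides at ωB97M-V/def2-TZVP//B3LYP-D3(BJ)/def2-SVP in the gas phase was 5.9 kcal/mol too low.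

The walk down from the saddle point on the reactant side ends in a minimum of its own. Seen from there, the same saddle point carries a 34.3 kcal/mol barrier in electronic energy above the minimum at the reactant end of the path at ωB97M-V/def2-TZVP//B3LYP-D3(BJ)/def2-SVP in the gas phase. The choice of level is a further variable, and the optimised structures can be kept while it changes: with the saddle point and the minima on both sides kept as optimised at B3LYP-D3(BJ)/def2-SVP, the barrier in electronic energy above the reactant at its lowest located minimum in the gas phase comes to 19.2 kcal/mol at B3LYP-D3(BJ)/def2-SVP, 28.7 kcal/mol at M06-2X/6-311+G(d,p), 30.0 kcal/mol at M06-2X/6-31G(d), 29.9 kcal/mol at ωB97X-D/6-311+G(d,p) and 34.7 kcal/mol at ωB97M-V/def2-TZVP. Each shift can be taken against the level of the geometry itself: going from B3LYP-D3(BJ)/def2-SVP to M06-2X/6-311+G(d,p)//B3LYP-D3(BJ)/def2-SVP, in electronic energy in the gas phase, raises the barrier, counted from the reactant at its lowest located minimum, by 9.4 kcal/mol. Likewise, going from B3LYP-D3(BJ)/def2-SVP to M06-2X/6-31G(d)//B3LYP-D3(BJ)/def2-SVP, in electronic energy in the gas phase, raises the barrier, counted from the reactant at its lowest located minimum, by 10.8 kcal/mol. In the same way, going from B3LYP-D3(BJ)/def2-SVP to ωB97X-D/6-311+G(d,p)//B3LYP-D3(BJ)/def2-SVP, in electronic energy in the gas phase, raises the barrier, counted from the reactant at its lowest located minimum, by 10.6 kcal/mol.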